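Let us begin with the bonds. In `c1csc(/[CH:1]=[CH:7]/[CH:4]=[CH2:5])c1.C[N:8]=[O:9]>>C[N:8]1[C@@H:1](c2cccs2)[CH:7]=[CH:4][CH2:5][O:9]1` two new bonds form, C1-N8 and C5-O9. You can read the remaining changes off the drawing. C1-C7 drops to a single bond. C4-C5 drops to a single bond as well. C7-C4 rises to a double bond. N8-O9 drops to a single bond.

Who brings what? The diene `[CH2:5]=[CH:4]/[CH:7]=[CH:1]/c1cccs1` carries a thiophene ring on C1 and ends in a methylene group at C5. Its partner `C[N:8]=[O:9]` offers nitrogen and oxygen, with a methyl group on N8. In the product `CN1OCC=C[C@@H]1c1cccs1` the nitrogen is attached to the carbon that bears the thiophene ring, and the oxygen to the former methylene end.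

What does the saddle point look like? There the reacting atoms form a ring of six atoms, and the approach is endo. The geometry was found at B3LYP-D3(BJ)/def2-SVP, and so were the minima on both sides of it. Every other level you meet today is a single point on those structures.

Now you need an energy, and with it a convention: unless something else is named, an energy here is an electronic energy at B3LYP-D3(BJ)/def2-SVP in the gas phase, and a barrier is counted from the separated molecules. How high is the barrier at the level of the geometry? The calculation gives a barrier of 6.2 kcal/mol in electronic energy above the separated molecules at B3LYP-D3(BJ)/def2-SVP in the gas phase. And how does the product stand against the two molecules? Here the result is a -30.3 kcal/mol reaction energy in electronic energy between the separate, relaxed molecules of the two sides at B3LYP-D3(BJ)/def2-SVP in the gas phase.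

What do the other levels say of the same saddle point? Take them one name at a time. For the next level you find a barrier of 12.7 kcal/mol in electronic energy above the separated molecules at M06-2X/6-311+G(d,p)//B3LYP-D3(BJ)/def2-SVP in the gas phase. As for the shift, going from B3LYP-D3(BJ)/def2-SVP to M06-2X/6-311+G(d,p)//B3LYP-D3(BJ)/def2-SVP, in electronic energy in the gas phase, raises the barrier, counted from the separated molecules, by 6.5 kcal/mol. The product side comes with a -34.1 kcal/mol reaction energy in electronic energy between the separate, relaxed molecules of the two sides at M06-2X/6-311+G(d,p)//B3LYP-D3(BJ)/def2-SVP in the gas phase.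

One level is left. It yields a barrier of 10.3 kcal/mol in electronic energy above the separated molecules at ωB97X-D/def2-SVP//B3LYP-D3(BJ)/def2-SVP in the gas phase, and for the product side a -36.7 kcal/mol reaction energy in electronic energy between the separate, relaxed molecules of the two sides at ωB97X-D/def2-SVP//B3LYP-D3(BJ)/def2-SVP in the gas phase. Against the starting level, going from B3LYP-D3(BJ)/def2-SVP to ωB97X-D/def2-SVP//B3LYP-D3(BJ)/def2-SVP, in electronic energy in the gas phase, raises the barrier, counted from the separated molecules, by 4.1 kcal/mol.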